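The bonds to make in `C[C:3]([CH:1]=[CH2:4])=[CH2:5].CN(C)C(=O)[C:7]#[C:2]C(F)(F)F>>CN(C)C(=O)[C:7]1=[C:2](C(F)(F)F)[CH2:4][CH:1]=[C:3](C)[CH2:5]1` are C4-C2 and C5-C7. Nothing else joins up: C4-C1 drops to a single bond, C3-C5 drops to a single bond, C1-C3 rises to a double bond, and C2-C7 drops to a double bond. The left-hand partner is a diene with a methyl group on C3, and its two methylene ends, C4 and C5, are the carbons that get attached. The alkyne carries the trifluoromethyl group on C2 and the dimethylamide group on C7, so C4 ends up bonded to the carbon bearing the trifluoromethyl group and C5 to the carbon bearing the amide. In the product, the six carbons C1, C3, C5, C7, C2 and C4 make one ring.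

The step drawn here, read from left to right, is a Diels-Alder reaction with an alkyne as the dienophile. Turning an acyl group about its bond to the alkyne carbon can give more than one saddle point, and only one of them is given here, so its barrier is not shown to be the lowest; a check of eight reactions of amide, aldehyde, trifluoromethyl ketone and diester alkynes (b3lyp-d3bj with def2-svp, up to five starts each) found two to four, the two lowest about the same in height on six, close on two.

For someone deciding whether to try this, the questions are plain. How high is the climb to the saddle point, what is the energy of the whole step, and how much of each number belongs to the level chosen? The saddle point and the minima on both sides were optimised at B3LYP-D3(BJ)/def2-SVP in gas phase, and each further level here is a single point on those geometries. Unless something else is named, barriers are counted from the separated molecules and given in electronic energy, in the gas phase, at B3LYP-D3(BJ)/def2-SVP.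

For this step the calculation gives an 8.9 kcal/mol barrier in electronic energy above the separated molecules at B3LYP-D3(BJ)/def2-SVP in the gas phase. The whole step carries a -73.6 kcal/mol reaction energy in electronic energy between the separate, relaxed molecules of the two sides at B3LYP-D3(BJ)/def2-SVP in the gas phase.

What does a change of basis set alone do to these numbers? The first single point gives a 12.6 kcal/mol barrier in electronic energy above the separated molecules at B3LYP-D3(BJ)/def2-TZVP//B3LYP-D3(BJ)/def2-SVP in the gas phase. For the whole step it has a -64.2 kcal/mol reaction energy in electronic energy between the separate, relaxed molecules of the two sides at B3LYP-D3(BJ)/def2-TZVP//B3LYP-D3(BJ)/def2-SVP in the gas phase. In electronic energy in the gas phase, the change from B3LYP-D3(BJ)/def2-SVP to B3LYP-D3(BJ)/def2-TZVP//B3LYP-D3(BJ)/def2-SVP raises the barrier, counted from the separated molecules, by 3.7 kcal/mol.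

And a different functional on that same basis set? This single point puts the step at a 10.8 kcal/mol barrier in electronic energy above the separated molecules at PBE0-D3(BJ)/def2-TZVP//B3LYP-D3(BJ)/def2-SVP in the gas phase. The whole step comes out with a -75.4 kcal/mol reaction energy in electronic energy between the separate, relaxed molecules of the two sides at PBE0-D3(BJ)/def2-TZVP//B3LYP-D3(BJ)/def2-SVP in the gas phase. In electronic energy in the gas phase, the change from B3LYP-D3(BJ)/def2-SVP to PBE0-D3(BJ)/def2-TZVP//B3LYP-D3(BJ)/def2-SVP raises the barrier, counted from the separated molecules, by 1.9 kcal/mol.

The last single point changes both the functional and the basis set. Here the step has a 12.2 kcal/mol barrier in electronic energy above the separated molecules at M06-2X/6-31G(d)//B3LYP-D3(BJ)/def2-SVP in the gas phase. From diene and alkyne to the ring, the calculation has a -76.5 kcal/mol reaction energy in electronic energy between the separate, relaxed molecules of the two sides at M06-2X/6-31G(d)//B3LYP-D3(BJ)/def2-SVP in the gas phase. In electronic energy in the gas phase, the change from B3LYP-D3(BJ)/def2-SVP to M06-2X/6-31G(d)//B3LYP-D3(BJ)/def2-SVP raises the barrier, counted from the separated molecules, by 3.3 kcal/mol.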